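`[H]/N=[C:9](\C)[NH:4][CH:3](C)[NH2:6]`

The bonds to be made and broken run between the labelled atoms C9, N4, C3 and N6 of the reaction `[H]/N=[C:9](\C)[NH:4][CH:3](C)[NH2:6]>>[H]/[N:4]=[CH:3]\C.[H]/N=[C:9](\C)[NH2:6]`. In this step a carbon-nitrogen bond forms, two carbon-nitrogen bonds break and a carbon-nitrogen single bond becomes a double bond; the steps of its class, steps that start from one molecule, taken from a public data set and computed anew, all share this pattern of bonds between the same elements. In the steps of one class the same bonds change and the same ones share an atom; the members have at most 10 non-hydrogen atoms. The reactant is a single open-chain molecule, an amidine with a substituent on N4. C9 is the amidine carbon: it carries a methyl group and a doubly bonded imine nitrogen, and its remaining bond goes to N4. N4 bears one hydrogen and links C9 to C3. C3 is a saturated carbon with a hydrogen, a methyl group and two nitrogen neighbours, N4 and N6. N6 is a terminal amino nitrogen with two hydrogens, and C3 is its only bond to the carbon skeleton. The change of partners involves these two nitrogens. C9-N6 forms, C9-N4 breaks, N6-C3 breaks, and C3-N4 rises to a double bond. At the saddle point, C9, N4, C3 and N6 form a ring of four atoms. One molecule gives two. The first product is an imine, whose new double bond joins N4, now bearing only its hydrogen, to C3, now bearing a hydrogen and a methyl group. The second is a smaller amidine, in which C9 bears N6 as its amino group. On geometries from B3LYP-D3(BJ)/def2-SVP throughout: electronic energies in the gas phase, with barriers from the minimum at the reactant end of the path. At M06-2X/def2-TZVP this step's barrier is 64.3 kcal/mol, at ωB97M-V/def2-TZVP 63.4 kcal/mol: a move by -0.9 kcal/mol. Among the 162 steps of its class computed alike the median move is -1.2 kcal/mol; between -1.9 kcal/mol and -0.5 kcal/mol lie eight of ten: this step lies inside that span. For a next step of this class computed alike, add the class's median to its barrier at M06-2X/def2-TZVP and allow 0.7 kcal/mol either way for the barrier at ωB97M-V/def2-TZVP: eight of ten or more of the counted steps lay inside. On this step itself the barrier at M06-2X/def2-TZVP lies 0.9 kcal/mol from the one at ωB97M-V/def2-TZVP; the median added brings it to 63.1 kcal/mol, 0.3 kcal/mol away: within the allowance. This step belongs to the 162 steps counted.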